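`Clc1ccc([N:8]=[N+:7]=[N-:4])cc1.C[C:9]#[C:1]CO`

Let us start at the board with C1, the one position in this series that changes, and with the four groups we try there: hydroxymethyl, methoxy, trifluoromethyl and methylthio. The other alkyne carbon, C9, carries a methyl group throughout, and the azide partner, `[N-]=[N+]=Nc1ccc(Cl)cc1`, stays the same in all four. We draw the hydroxymethyl case in full: `Clc1ccc([N:8]=[N+:7]=[N-:4])cc1.C[C:9]#[C:1]CO>>C[c:9]1[n:8](-c2ccc(Cl)cc2)[n:7][n:4][c:1]1CO`. Beneath it goes the methoxy case: `Clc1ccc([N:8]=[N+:7]=[N-:4])cc1.CO[C:1]#[C:9]C>>CO[c:1]1[n:4][n:7][n:8](-c2ccc(Cl)cc2)[c:9]1C`. Then we add the trifluoromethyl case, `Clc1ccc([N:8]=[N+:7]=[N-:4])cc1.C[C:9]#[C:1]C(F)(F)F>>C[c:9]1[n:8](-c2ccc(Cl)cc2)[n:7][n:4][c:1]1C(F)(F)F`, and the methylthio case, `Clc1ccc([N:8]=[N+:7]=[N-:4])cc1.CS[C:1]#[C:9]C>>CS[c:1]1[n:4][n:7][n:8](-c2ccc(Cl)cc2)[c:9]1C`.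

What do all four share? N8 is the azide nitrogen that bears the chlorophenyl ring, N4 is the terminal nitrogen, and N7 stands between them. Two bonds form, N8-C9 and N4-C1, and none breaks as drawn. The reacting atoms N8, N7, N4, C1 and C9 make a ring of five atoms at the transition state. Each product is a five-membered ring of three nitrogens and two carbons, with the chlorophenyl ring on N8, the methyl group on C9 and the varied group on C1. The chlorine sits para to N8 on its ring, and it takes no part in the bond changes as drawn.

Where does the difference sit? Directly on C1, one of the two carbons that take a new bond. We can group the members by the atom attached to C1. In the hydroxymethyl and trifluoromethyl members that atom is a carbon, and the oxygen or the three fluorines stand on that carbon. In the methoxy and methylthio members the atom on C1 is oxygen or sulfur, and it carries a methyl group. Oxygen therefore appears in two members: directly on C1 in the methoxy member, and one carbon out in the hydroxymethyl member.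

Two questions now stand on the board. How high is the barrier for each group? And which other quantity changes along with it from member to member?

Before any energy goes on the board, one convention: the level is ωB97M-V/def2-TZVP//B3LYP-D3(BJ)/def2-SVP in the gas phase, the energies are given in electronic energy and a barrier is counted from the separated molecules, unless something else is named. For the two members that carry oxygen, the barrier in electronic energy above the separated molecules at ωB97M-V/def2-TZVP//B3LYP-D3(BJ)/def2-SVP in the gas phase for the methoxy member, 22.8 kcal/mol, is higher than that for the hydroxymethyl member, 19.3 kcal/mol. For the other two members, the barrier in electronic energy above the separated molecules at ωB97M-V/def2-TZVP//B3LYP-D3(BJ)/def2-SVP in the gas phase for the methylthio member, 19.9 kcal/mol, is higher than that for the trifluoromethyl member, 18.6 kcal/mol. Over all four, the calculation gives a range of 4.2 kcal/mol between the lowest and the highest value of the barrier in electronic energy above the separated molecules at ωB97M-V/def2-TZVP//B3LYP-D3(BJ)/def2-SVP in the gas phase in the series.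

Now we take one quantity at a time. We begin with the energy of the whole reaction, the passage from two separate molecules to the ring. Across the members, in rising order of the reaction energy in electronic energy between the separate, relaxed molecules of the two sides at ωB97M-V/def2-TZVP//B3LYP-D3(BJ)/def2-SVP in the gas phase: the methoxy member, -79.9 kcal/mol; the trifluoromethyl member, -73.1 kcal/mol; the hydroxymethyl member, -71.9 kcal/mol; the methylthio member, -70.1 kcal/mol.

Next we ask where the saddle point stands on the path, and for that we need our terms for bonds and atoms: by bond order is meant the Wiberg bond order in the IAO basis, by charge the IAO charge, at B3LYP-D3(BJ)/def2-SVP. With those terms in hand, the transition state is early in all four members. How far have the two new bonds come? On average the two forming bonds stand at 22% of their change in bond order at the transition state of the hydroxymethyl member, and on average the two forming bonds stand at 20% of their change in bond order at the transition state of the methoxy member. On average the two forming bonds stand at 21% of their change in bond order at the transition state of the trifluoromethyl member, and on average the two forming bonds stand at 22% of their change in bond order at the transition state of the methylthio member.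

Do the two new bonds keep pace with each other? N4-C1 and N8-C9 are about equally far along at the transition state of the trifluoromethyl member, and at the transition state of the methylthio member, N4-C1 and N8-C9 are about equally far along. One number per member describes how evenly the bonds change, and we write all four in a row. The computed values are a synchronicity of 0.86 at the transition state of the hydroxymethyl member and a synchronicity of 0.91 at the transition state of the methoxy member. Beside those stand a synchronicity of 0.91 at the transition state of the trifluoromethyl member and a synchronicity of 0.93 at the transition state of the methylthio member.

Now a plain distance. C1 carries the varied group, and the contact to look at is N4-C1. The optimised structures have an N4-C1 distance of 2.10 Å at the transition state of the hydroxymethyl member and an N4-C1 distance of 2.18 Å at the transition state of the methoxy member. Beside them we write an N4-C1 distance of 2.12 Å at the transition state of the trifluoromethyl member and an N4-C1 distance of 2.15 Å at the transition state of the methylthio member.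

That leaves the charges, and here the members are the contrast. We go round the reacting atoms one at a time and compare each atom across the four groups. At C1, the carbon that carries the varied group, in rising order of the charge on C1 at the transition state: the methylthio member, -0.23 e; the trifluoromethyl member, -0.14 e; the hydroxymethyl member, -0.07 e; the methoxy member, 0.10 e. At N4, the atom that bonds to C1, in rising order of the charge on N4 at the transition state: the hydroxymethyl member, -0.16 e, and the methoxy member, -0.16 e, about the same; the methylthio member, -0.13 e, and the trifluoromethyl member, -0.12 e, about the same. At C9, the carbon with the methyl group, in rising order of the charge on C9 at the transition state: the methoxy member, -0.08 e; the methylthio member, -0.03 e; the hydroxymethyl member, 0.00 e; the trifluoromethyl member, 0.05 e.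

Does the charge on C9 at the transition state go along with the barrier in this group?

Among the four members, in every pair that differs in both, the lower barrier in electronic energy above the separated molecules at ωB97M-V/def2-TZVP//B3LYP-D3(BJ)/def2-SVP in the gas phase goes with the more positive charge on C9 at the transition state.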